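Start where nothing has yet changed, with two separate molecules. One is `C/[N+:3]([CH2-:8])=[CH:9]/C#N`. Its N3 carries a formal positive charge and a methyl group, the methylene carbon C8 carries the formal negative charge, and C9, drawn with a double bond to N3, bears the cyano group. The other is `C[Se][CH:7]=[CH2:4]`, a vinyl group whose inner carbon C7 holds the methylselanyl group and whose end C4 is a plain methylene. The product is `C[Se][C@@H:7]1[C@@H:9](C#N)[N:3](C)[CH2:8][CH2:4]1`, a five-membered ring made of one nitrogen and four carbons.

What has to happen is read off by setting the two drawings side by side. C9-C7 forms, and C8-C4 forms. C7-C4 drops to a single bond, and so does N3-C9. In the product the cyano group and the selenium group stand on neighbouring ring carbons, C9 and C7. The transition state has the endo shape.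

That much the drawings give, and a sceptic stops there and lists what they leave open. Does the ring close in a single pass, or is there a resting place on the way? Where along the path does the energy reach its top, and how high is that top? How far apart are the two pairs of carbon atoms at each place, and how much bonding is there between them?

None of these can be discussed until the terms are fixed. For the energies, barriers are counted from the complex of the two partners; unless something else is named they are given in electronic energy, in the gas phase, at B3LYP-D3(BJ)/def2-SVP. For the bonding, bond orders are Wiberg bond orders in the IAO basis.

The number of passes comes first, and on that point the path runs in one stage.

Now walk in from the reactant end and look at the two gaps, C9 to C7 and C8 to C4, together with the energy paid at that place. In the calculation, 25% into the stretch of the path in which the bonds change, the electronic energy at B3LYP-D3(BJ)/def2-SVP in the gas phase stands at 5.2 kcal/mol above the complex of the two partners; C9-C7 is 2.68 Å long (bond order 0.13), C8-C4 is 2.49 Å long (0.18).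

The next thing to know is where the top is. Along the computed path the transition state lies at 39% of the stretch of the path in which the bonds change, and judged by how far the bond changes have come, the transition state is early. At that place the two carbon pairs can be inspected again: 39% into the stretch of the path in which the bonds change, the electronic energy at B3LYP-D3(BJ)/def2-SVP in the gas phase stands at 6.5 kcal/mol above the complex of the two partners; C9-C7 is 2.54 Å long (bond order 0.23), C8-C4 is 2.27 Å long (0.33).

How high is the top, then? The geometry's own level yields a barrier of 6.5 kcal/mol in electronic energy above the complex of the two partners at B3LYP-D3(BJ)/def2-SVP in the gas phase. A sceptic wants a second opinion on the same geometries, and the second level returns a barrier of 7.8 kcal/mol in electronic energy above the complex of the two partners at ωB97M-V/def2-TZVP//B3LYP-D3(BJ)/def2-SVP in the gas phase.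

Where does each new bond pass the midpoint of its own change? For one of them, C9-C7 reaches half of its change at 61% of the stretch of the path in which the bonds change. For its partner, C8-C4 reaches half of its change at 49% of that stretch.

What remains is the product end of the stretch. The things to check there are the lengths of the two new ring bonds, their bond orders, and where the energy stands against the starting complex. The computed path shows that 98% into the stretch of the path in which the bonds change, the electronic energy at B3LYP-D3(BJ)/def2-SVP in the gas phase stands at 33.0 kcal/mol below the complex of the two partners; C9-C7 is 1.79 Å long (bond order 0.85), C8-C4 is 1.57 Å long (0.97).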